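At the reactant end of the path the molecule is a closed ring, `C[C@@:8]1(C#N)[CH2:7][CH:5]=[N:1]1`. That ring has four atoms. N1 carries a double bond to C5, C5 is joined to the methylene carbon C7, and C7 is joined to C8, which bears a methyl group and a cyano group and links back to N1. With those four different groups on it, C8 is a stereocentre on the left of the drawing. The step is drawn as `C[C@@:8]1(C#N)[CH2:7][CH:5]=[N:1]1>>C/[C:8](C#N)=[N:1]/[CH:5]=[CH2:7]`. The step drawn here, read from left to right, is a four-electron ring opening of a 1-azetine.

Anyone reading the two sides can mark the changes. C7-C8 breaks, and the ring is gone on the right. C5-N1 drops to a single bond. C7-C5 rises to a double bond, and N1-C8 rises to a double bond as well. The right-hand side is an open chain: C8 double-bonded to N1, N1 joined to C5, and C5 double-bonded to the methylene end C7. The methyl and cyano groups sit on C8 on both sides, and the cyano triple bond is drawn alike on both. C8 has three neighbours on the right, so the stereocentre is gone there. Both sides hold the same atoms, so nothing comes in or leaves.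

Two things are open here: the height of the climb and its place along the path. Throughout, energies are given in electronic energy at B3LYP-D3(BJ)/def2-SVP in the gas phase, unless something else is named, and a barrier is counted from the minimum at the reactant end of the path, and the bond orders are of Wiberg's kind, in the IAO basis.

The bond to watch is C7-C8, the one drawn as breaking. At 27% of the stretch of the path in which the bonds change the electronic energy at B3LYP-D3(BJ)/def2-SVP in the gas phase is 26.0 kcal/mol above the minimum at the reactant end of the path, with C7-C8 at 1.98 Å (bond order 0.75).

How high is the top of the climb? The calculation gives a 31.6 kcal/mol barrier in electronic energy above the minimum at the reactant end of the path at B3LYP-D3(BJ)/def2-SVP in the gas phase. Beside it the calculation has a 36.4 kcal/mol barrier in electronic energy above the minimum at the reactant end of the path at ωB97M-V/def2-TZVP//B3LYP-D3(BJ)/def2-SVP in the gas phase.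

Where does the transition state lie? The transition state comes at 48% of the stretch of the path in which the bonds change. Judged by how far the bond change has come at the transition state, 48% (under 40% early, over 60% late), the transition state is central; the per cent of the stretch says where it lies on the way, which is another measure. The path has a single stage.

Where along the path does C7-C8 reach half of its change? C7-C8 reaches half of its change at 49% of the stretch of the path in which the bonds change.

Then take C7-C8 once more. At 97% of the stretch of the path in which the bonds change the electronic energy at B3LYP-D3(BJ)/def2-SVP in the gas phase is 13.7 kcal/mol above the minimum at the reactant end of the path, with C7-C8 at 2.53 Å (bond order 0.12). At 97% of that stretch the path is not yet at its end: the energy there lies 22.8 kcal/mol above the minimum at the product end of the path. The step as drawn comes to a -9.1 kcal/mol reaction energy in electronic energy between the minima at the two ends of the path at B3LYP-D3(BJ)/def2-SVP in the gas phase.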